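Bonds to make in `C/[C:2]([CH:1]=[CH2:8])=[CH:7]\COC/[CH:9]=[CH:5]/C(F)(F)F>>C[C:2]1=[CH:1][CH2:8][C@@H:5](C(F)(F)F)[C@@H:9]2COC[C@H:7]12`: C8-C5 and C7-C9, with none drawn as breaking outright. As drawn, from left to right, this step is an intramolecular Diels-Alder reaction.

The starting material is an open chain. One end of it carries the diene, running from the terminal methylene C8 through C1 and C2 to C7, and C2 bears a methyl group. The other end carries the alkene C5-C9, with a trifluoromethyl group on C5. A three-atom tether of methylene, ether oxygen and methylene links C7 to C9. Across C5-C9, the trifluoromethyl group and the tether stand trans as drawn.

The product is a bicycle: a six-membered carbocycle sharing one bond with a five-membered ring that contains the oxygen. That shared bond is the new C7-C9. The new C8-C5 joins the terminal methylene to the carbon bearing the trifluoromethyl group. C8-C1, C2-C7 and C5-C9 each drop to a single bond, and C1-C2 rises to a double bond. This ring alkene has the methyl group on C2 and one hydrogen on C1. In the product, C5, C9 and C7 each carry one hydrogen and are stereocentres as drawn.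

The energies are electronic, in the gas phase; a reaction energy is the difference between the reactant and the product, each at its lowest located minimum; one set of geometries, optimised at B3LYP-D3(BJ)/def2-SVP, serves both levels. The reaction energy of this step is -36.6 kcal/mol at B3LYP/def2-SVP, -39.8 kcal/mol at B3LYP-D3(BJ)/def2-SVP; that is a shift of -3.2 kcal/mol. For this class (360 counted steps), the median shift is -5.7 kcal/mol, with eight of ten between -7.7 kcal/mol and -2.5 kcal/mol; this step, one of those counted, lies inside that span. As to a further step of the class, take 5.7 kcal/mol off the value at B3LYP/def2-SVP, and the result estimates that step's reaction energy at B3LYP-D3(BJ)/def2-SVP; 3.2 kcal/mol is the margin (how far that span reaches from its median); such a margin covers the move from one level to the other and says nothing of the error left at the second. Applied to this step, the rule turns -36.6 kcal/mol into -42.3 kcal/mol (less 5.7 kcal/mol), against -39.8 kcal/mol at B3LYP-D3(BJ)/def2-SVP, a gap of 2.5 kcal/mol, inside the margin.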